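`N[C:1](=O)[OH:5].O[C:6]#[CH:8]`

Let us take the bonds one by one. Two bonds have to be made: C1-C8 forms, and O5-C6 forms. One bond has to go: C1-O5 breaks. You can read all of this off the labelled reaction, `N[C:1](=O)[OH:5].O[C:6]#[CH:8]>>N[C:1](=O)[CH:8]=[C:6](O)[OH:5]`.

Who are the partners? One is `N[C:1](=O)[OH:5]`, in which C1 carries an amino group, a carbonyl oxygen and the hydroxyl oxygen O5. The other is `[CH:8]#[C:6]O`, in which C6 carries a hydroxyl group and is triply bonded to C8, the carbon with the hydrogen. In the product `N[C:1](=O)[CH:8]=[C:6](O)[OH:5]` the hydroxyl group of O5 stands on C6, and C1 is bonded to C8. So the alkyne has been slipped in between C1 and O5. Count the reacting atoms: C1, O5, C6, C8. At the transition state they form a ring of four atoms.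

What is open? Where on the path does the transition state lie? How high is it? Do the three bonds change in one sweep, or is there a sequence among them? You get no answer from the drawing, so we walk the path from the reactant end to the product end.

Two conventions are needed for that. For the energies, energies are given in electronic energy at B3LYP-D3(BJ)/def2-SVP in the gas phase, unless something else is named, and a barrier is counted from the complex of the two partners. For the bonds, bond orders are Wiberg bond orders in the IAO basis.

Now stop at a point on the reactant side of the summit and look at the four-membered ring: how long is each of its three changing edges, and what does it cost to stand there? In the calculation, 24% into the stretch of the path in which the bonds change, the electronic energy at B3LYP-D3(BJ)/def2-SVP in the gas phase stands at 65.8 kcal/mol above the complex of the two partners; C1-C8 is 2.74 Å long (bond order 0.03), O5-C6 is 1.68 Å long (0.45), C1-O5 is 1.64 Å long (0.64).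

Where is the summit itself? The computed path says that the transition state lies at 37% of the stretch of the path in which the bonds change. How high is that? The saddle point has a barrier in electronic energy above the complex of the two partners at B3LYP-D3(BJ)/def2-SVP in the gas phase that comes to 74.6 kcal/mol. On the same geometries, the second method yields a barrier in electronic energy above the complex of the two partners at ωB97M-V/def2-TZVP//B3LYP-D3(BJ)/def2-SVP in the gas phase that comes to 75.0 kcal/mol.

What about the sequence? Keep your eye on the carbon-carbon contact and set it against the oxygen that changes hands. As for the oxygen's new bond, along the path O5-C6 changes before C1-C8. As for the oxygen's old bond, along the path C1-C8 lags behind C1-O5.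

One stop remains, the product end of the stretch. Look at the same three edges of the ring once again, and at the energy. There, 100% into the stretch of the path in which the bonds change, the electronic energy at B3LYP-D3(BJ)/def2-SVP in the gas phase stands at 14.0 kcal/mol above the complex of the two partners; C1-C8 is 1.61 Å long (bond order 0.89), O5-C6 is 1.32 Å long (1.18), C1-O5 is 2.64 Å long (0.02).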